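At the reactant end of the path, where every bond still stands as drawn, the step reads `O=[C:6]1[CH2:4]/[C:7](=C/Cc2ccccc2)[O:2]1>>O=[C:6]=[CH2:4].C(Cc1ccccc1)=[C:7]=[O:2]`. As drawn, from left to right, this step is a [2+2] cycloreversion of a 4-alkylidene beta-lactone to two ketenes.

The reactant, `O=[C:6]1[CH2:4]/[C:7](=C/Cc2ccccc2)[O:2]1`, is one molecule built on a four-membered ring. Read round the ring, O2 is joined to C6, C6 to C4, C4 to C7 and C7 back to O2. C6 is the carbonyl carbon of the lactone: it carries an unlabelled oxygen by a double bond, and that oxygen stays on C6 in the product. C4 is a methylene group, with two hydrogens and no other substituent. C7 carries no hydrogen; besides its ring bonds to C4 and O2, it has a double bond outside the ring to an unlabelled carbon. That alkene carbon bears one hydrogen and a benzyl group, a methylene linked to a phenyl ring. The side chain therefore stands on C7 alone, while C4 and C6 bear nothing beyond the two hydrogens and the carbonyl oxygen.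

Two bonds break in this step. C4-C7 breaks, and with it the link between the methylene group and the alkene carbon of the ring is lost. C6-O2 breaks, and with it the link between the carbonyl carbon and the ring oxygen is lost. These two bonds share no atom, so their loss divides the ring into two fragments of two ring atoms each. C4-C6 rises to a double bond. O2-C7 rises to a double bond.

The fragment holding C4 and C6 leaves as `O=[C:6]=[CH2:4]`, the parent ketene: C4 is its methylene end, and C6 is its central carbon, bearing the carbonyl oxygen. The fragment holding O2 and C7 leaves as `C(Cc1ccccc1)=[C:7]=[O:2]`, the second ketene: C7 is its central carbon, double-bonded to O2 and to the unlabelled carbon, which keeps its hydrogen and the benzyl group. The double bond from C7 to that carbon is drawn in the reactant and in this product alike. No hydrogen passes from one fragment to the other: C4 has its two hydrogens on both sides of the arrow.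

How far a bond has come means the share that it has made of its change in Wiberg bond order between the path's two ends; energies are electronic, at B3LYP-D3(BJ)/def2-SVP, in the gas phase, counted from the minimum at the reactant end of the path. This step's barrier is 48.3 kcal/mol and its reaction energy +26.8 kcal/mol. The saddle point in numbers: C4-C7 1.62 Å (bond order 0.75) and C6-O2 2.42 Å (bond order 0.16). At the saddle point the two breaking bonds have come 55% of their way on the mean; its class, 53 steps computed alike, has a median of 57%, with eight of ten from 54% to 62%: this step lies at the lower edge of that span, within a point of its end. Halved at the median of their reaction energies, +24.5 kcal/mol, these steps show a median of 60% at the saddle points of the less uphill half and of 56% in the other half: in this class the bonds have come further at the saddle points of the less uphill steps; this step is of the more uphill half. Its class beside two others computed alike, in the order of their median reaction energies; each gives that median and the median of how far the bonds have come at the saddle points: a gas-phase insertion of a singlet carbene into the O-H bond of a single alcohol molecule, 84 steps: -62.1 kcal/mol, 50%; a [2,3]-sigmatropic rearrangement of an allylic sulfoxide or selenoxide (the Mislow-Evans type), 96 steps: -10.2 kcal/mol, 45%; this step's class, 53 steps: +24.5 kcal/mol, 57%. In 0 of every 100 steps of this step's class the bond that stands in C4-C7's place is further along at the saddle point than the one in C6-O2's, in 98 the other way round; in 2 the two are level or no call can be made; in this step C6-O2 is the further along. In this step's class the bonds have come within 5 points of the class's median in eight of ten or more of the steps: so much to allow for on a next step of the class. At the more reliable ωB97M-V/def2-TZVP the median reaction energy for the [2,3]-sigmatropic rearrangement of an allylic sulfoxide or selenoxide would be about -1 kcal/mol in place of -10.2 kcal/mol. By experiment, the equilibrium between an allylic sulfoxide and its sulfenate usually lies on the side of the sulfoxide.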